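Student: How do I judge how high the barrier is when the amidine carbon shifts from nitrogen to oxygen, and which of the two bonds has changed further at the saddle point?

Here is the problem as it is set. Take the step `[H]/N=[C:5](/N)[NH:2][CH:8]=[O:3]>>[H]/N=[C:5](/N)[O:3]/[CH:8]=[N:2]/[H]`. What is the barrier above the reactant, and which of the bonds N2-C5 and C5-O3 is further along at the transition state? The energies are electronic energies at B3LYP-D3/TZVP in the gas phase, each side as the set optimised it: the energies and the saddle point come from the RGD1 data set, which assigned the saddle point to this reaction with a trained classifier and reports no path followed from it at a DFT level. Ours are the bond orders (Wiberg, IAO basis) and the IAO charges, at B3LYP-D3(BJ)/def2-SVP on the set's geometries.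

Read the structures to begin with. In the reactant, N2 is bonded to C5 and to the formyl carbon C8, and C8 carries a double bond to O3. In the product, C5 is bonded to O3, and C8 is doubly bonded to N2. So C5-O3 forms and N2-C5 breaks, while N2-C8 rises to a double bond and C8-O3 drops to a single bond. The reacting atoms C5, N2, C8 and O3 form a ring of four atoms at the transition state.

How high should that be? The forecaster reasoned that a four-membered cyclic arrangement is poorly aligned and that a conjugated nitrogen-carbon bond has to be given up. It thought that the amino groups on C5 would steady positive charge there and would bring the barrier down somewhat. For the geometry, the forecaster expected the breaking bond to be stretched moderately. It expected the forming bond to be the longer one, since it thought oxygen the weaker nucleophile.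

For this case the calculation gives a barrier of 54.0 kcal/mol above the reactant. On the height: the blind forecast of 40.0 kcal/mol for the barrier came out 14.0 kcal/mol too low. The step comes with a 23.2 kcal/mol reaction energy, and the way back has a reverse barrier above the product that comes to 30.9 kcal/mol.

Now the two bonds. The optimised saddle point shows lengths of 2.04 Å for C5-O3 and 2.09 Å for N2-C5 at the transition state. The forecast of 1.90 Å for C5-O3 came out 0.14 Å too short, which counts as a hit. As to the breaking bond, the forecast of 1.72 Å for N2-C5 came out 0.37 Å too short. On how far each has come: C5-O3 has made 32% of its change in bond order, and N2-C5 has made 72% of its change in bond order.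

In short: a barrier of 54.0 kcal/mol above the reactant at B3LYP-D3/TZVP; N2-C5 further along than C5-O3 at the transition state.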